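Of the bonds that have to be made and broken in `C[C:3]1(C)[S:8][CH:6]=[CH:7][CH:9]=[C:2]1C(F)(F)F>>C[C:3](C)=[C:2](C(F)(F)F)/[CH:9]=[CH:7]\[CH:6]=[S:8]`, S8-C3 is the one that breaks, and no bond forms between a new pair of atoms.

As drawn, from left to right, this step is a six-electron ring opening of a 2H-thiopyran, in which the bond from sulfur to the saturated ring carbon breaks, to an open-chain thiocarbonyl compound with a cis middle double bond.

The starting material `C[C:3]1(C)[S:8][CH:6]=[CH:7][CH:9]=[C:2]1C(F)(F)F` is a ring of six atoms: S8, C6, C7, C9, C2 and C3. Sulfur is the one heteroatom in the ring, and its two neighbours are C3 and C6. C3 is the saturated ring carbon and carries two methyl groups. Its other ring neighbour, C2, carries the trifluoromethyl group and is one end of the double bond C2-C9. The second ring double bond is C7-C6, and the single bond C9-C7 joins the two double bonds. C6, C7 and C9 each carry one hydrogen.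

The product is `C[C:3](C)=[C:2](/[CH:9]=[CH:7]\[CH:6]=[S:8])C(F)(F)F`. In it, S8-C6 rises to a double bond, C7-C6 drops to a single bond, C9-C7 rises to a double bond, C2-C9 drops to a single bond, and C3-C2 rises to a double bond. S8 now bears C6 alone, at one end of the open chain, and C3 is a doubly bonded carbon with its two methyl groups at the other end.

One level throughout, B3LYP-D3(BJ)/def2-SVP, geometries and harmonic frequencies included; 298.15 K, an ideal gas at 1 atm; in this class one molecule passes through the saddle point; each barrier is taken from the reactant at its lowest located minimum. A Gibbs free energy of activation adds to the electronic barrier the changes in zero-point energy, thermal enthalpy and, times minus the temperature, entropy. This step's barrier goes from 24.8 kcal/mol in electronic energy to 22.7 kcal/mol in free energy: by -2.1 kcal/mol. Taken alone the entropy term amounts to -0.7 kcal/mol; with one molecule, translation is kept and rotation nearly so, and what changes is vibration. 53 steps counted for the class: a median correction of -1.6 kcal/mol, four in five between -2.2 kcal/mol and -1.4 kcal/mol; this step's correction lies inside that range. An estimate for a further step of the class: its electronic barrier with 1.6 kcal/mol taken off, give or take 0.6 kcal/mol; at least four counted steps in five bear that out. What the median correction gives here, 23.2 kcal/mol, misses the computed 22.7 kcal/mol by 0.5 kcal/mol: inside the margin. This step's electronic barrier is better taken from ωB97M-V/def2-TZVP, which on the same geometries gives 31.9 kcal/mol.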